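`C[C:1](=[CH2:4])[C:5](F)=[CH2:3].C/[N:9]=[CH:2]/C1CC1`

Fluorine sits on C5 of the diene `[CH2:4]=[C:1](C)[C:5](=[CH2:3])F`, next to the methylene end C3, and a methyl group sits on C1, next to the methylene end C4. The imine partner carries a methyl group on N9 and the varied group on C2: cyclopropyl in `C/N=C/C1CC1`, 4-pyridyl in `C/N=C/c1ccncc1`.

Drawn for the cyclopropyl member, the reaction is `C[C:1](=[CH2:4])[C:5](F)=[CH2:3].C/[N:9]=[CH:2]/C1CC1>>C[C:1]1=[C:5](F)[CH2:3][N:9](C)[C@H:2](C2CC2)[CH2:4]1`. Two bonds form, C4-C2 and C3-N9, and a ring of six atoms closes. C2-N9 drops to a single bond, C4-C1 and C5-C3 each drop to a single bond, and C1-C5 rises to a double bond. The one change in the structure therefore stands directly on an atom that gains a bond.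

What would one expect from the structures alone? The forecaster reasoned that conjugation with the 4-pyridyl ring would lower the empty pi orbital of the imine and make C2 more electrophilic. The forecaster thought the cyclopropyl group would raise that orbital. The forecaster expected the 4-pyridyl member to have the lower barrier and guessed a size for the gap between the two members.

Unless something else is named, barriers are counted from the separated molecules and given in electronic energy, in the gas phase, at ωB97M-V/def2-TZVP//B3LYP-D3(BJ)/def2-SVP. The members are compared by their endo transition states, and the exo ones are left out. The blind forecast that the 4-pyridyl member would have the lower barrier holds: the barrier in electronic energy above the separated molecules at ωB97M-V/def2-TZVP//B3LYP-D3(BJ)/def2-SVP in the gas phase for the cyclopropyl member, 30.2 kcal/mol, is higher than that for the 4-pyridyl member, 26.2 kcal/mol. On the size of the gap, the blind forecast of 3.5 kcal/mol for the gap by which the 4-pyridyl member would lie below the other, both barriers taken in electronic energy above the separated molecules at ωB97M-V/def2-TZVP//B3LYP-D3(BJ)/def2-SVP in the gas phase, came out 0.5 kcal/mol too small, which counts as a hit. In the calculation, the barrier in electronic energy above the separated molecules at ωB97M-V/def2-TZVP//B3LYP-D3(BJ)/def2-SVP in the gas phase of the 4-pyridyl member lies 4.0 kcal/mol below that of the cyclopropyl member.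

The varied group stands on C2. How long is C4-C2, the new bond at that atom, at each transition state? C4-C2 at the transition state of the cyclopropyl member, 2.18 Å, is shorter than that bond at the transition state of the 4-pyridyl member, 2.24 Å.

At the other end of the imine stands N9, with its methyl group in both members. What does the new bond there look like? C3-N9 at the transition state of the 4-pyridyl member, 1.99 Å, is shorter than that bond at the transition state of the cyclopropyl member, 2.04 Å.

The bond orders are of Wiberg's kind, in the IAO basis, at B3LYP-D3(BJ)/def2-SVP. How far have the two new bonds come? The mean share of their change in bond order that the two forming bonds have made at the transition state of the cyclopropyl member, 42%, and that at the transition state of the 4-pyridyl member, 42%, are about the same. Within the cyclopropyl member, C3-N9 and C4-C2 are about equally far along at the transition state of the cyclopropyl member.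

How evenly do the two bonds change? The synchronicity at the transition state of the 4-pyridyl member, 0.87, is smaller than that at the transition state of the cyclopropyl member, 0.96.

Where does each transition state stand on its path? The transition state is central in both members.

And where does the step end? The reaction energy in electronic energy between the separate, relaxed molecules of the two sides at ωB97M-V/def2-TZVP//B3LYP-D3(BJ)/def2-SVP in the gas phase for the cyclopropyl member, -31.4 kcal/mol, is higher than that for the 4-pyridyl member, -32.7 kcal/mol.

A second pair of barriers closes the comparison. The barrier in electronic energy above the separated molecules at B3LYP-D3(BJ)/def2-SVP in the gas phase for the 4-pyridyl member, 19.2 kcal/mol, is lower than that for the cyclopropyl member, 23.4 kcal/mol.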